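`C/[N:3]=[N+:8](\C)[N-:4]C(=O)C(F)(F)F.CC(=O)O[CH:2]=[CH2:1]`

As drawn, a methyl group sits on N3, another methyl group on N8, a trifluoroacetyl group on N4 and an acetoxy group on C2, while C1 is a methylene end: `C/[N:3]=[N+:8](\C)[N-:4]C(=O)C(F)(F)F.CC(=O)O[CH:2]=[CH2:1]>>CC(=O)O[C@H:2]1[N:4](C(=O)C(F)(F)F)[N:8](C)[N:3](C)[CH2:1]1`. As drawn, from left to right, this step is a 1,3-dipolar cycloaddition of an azimine to an alkene.

In the azimine the three nitrogens form an open chain with N8 in the middle. N8 carries the formal positive charge, N4 the formal negative charge, and N3 is formally neutral. A double bond joins N3 and N8, and a single bond joins N8 and N4. The carbonyl carbon of the trifluoroacetyl group is bonded directly to N4, and the three fluorines stand on the carbon attached to that carbonyl carbon. In the alkene, C1 and C2 are joined by a double bond. C2 bears one hydrogen and the ester oxygen of the acetoxy group, and C1 bears two hydrogens.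

The two ends of the nitrogen chain are the atoms that react with the alkene. Two bonds form: N3-C1 joins the methylated end of the chain to the methylene end of the alkene, and N4-C2 joins the acylated end to the carbon bearing the acetoxy group. N3-N8 drops to a single bond, and C1-C2 drops to a single bond. The trifluoroacetyl and acetoxy groups stay intact on their atoms. The product holds a new five-membered ring of three nitrogens and two carbons; its formal charges are gone, and C2 is a stereocentre as drawn.

On geometries from B3LYP-D3(BJ)/def2-SVP throughout: electronic energies in the gas phase, with barriers from the separated molecules. +7.9 kcal/mol: by so much this step's barrier moves from B3LYP-D3(BJ)/def2-SVP, 6.1 kcal/mol, to B3LYP-D3(BJ)/def2-TZVP, 14.0 kcal/mol. The 154 steps of its class computed alike show +6.4 kcal/mol in the median for that change, eight of ten between +4.5 kcal/mol and +7.8 kcal/mol: this step lies over the upper end of that span. In eight of ten or more of these steps the class's median, added to the barrier at B3LYP-D3(BJ)/def2-SVP, gave the barrier at B3LYP-D3(BJ)/def2-TZVP to within 1.9 kcal/mol: on a next step of the class computed alike allow for that much. For this step the sum is 12.5 kcal/mol and the barrier at B3LYP-D3(BJ)/def2-TZVP 14.0 kcal/mol: 1.5 kcal/mol apart, within the allowance.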